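`C[CH2:8][OH:6].FC(F)(F)[C:3](C1OCCO1)=[O:4]>>C[CH:8]=[O:6].FC(F)(F)[C@H:3](C1OCCO1)[OH:4]`

`C[CH2:8][OH:6].FC(F)(F)[C:3](C1CC1)=[O:4]>>C[CH:8]=[O:6].FC(F)(F)[C@H:3](C1CC1)[OH:4]`

The two reactions drawn here belong to one class: read from left to right, each is an uncatalysed transfer of two hydrogens from an alcohol to a carbonyl group.

The single change between the two structures is the group on C3: a 1,3-dioxolan-2-yl group in the 1,3-dioxolan-2-yl member, a cyclopropyl group in the cyclopropyl member. The 1,3-dioxolan-2-yl group is a five-membered ring of three carbons and two oxygens, attached through the carbon that lies between the two oxygens. The cyclopropyl group is a three-membered ring of carbons, attached through one ring carbon. In both members the alcohol is ethanol, with H6 on O6 and H8 on C8, and the carbonyl partner is a ketone in which C3 is double-bonded to O4 and also carries a trifluoromethyl group. Two bonds form, H8-C3 and H6-O4, and two break, H8-C8 and O6-H6. C8-O6 rises to a double bond, and C3-O4 drops to a single bond. The varied group stands directly on C3, an atom that takes up a new bond, and none of its ring bonds changes. The products are acetaldehyde, from ethanol, and a secondary alcohol in which C3 bears the former H8, the hydroxyl group made of O4 and the former H6, the trifluoromethyl group and the varied ring.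

The two barriers have the same kind of zero: the separated molecules; both levels use one set of geometries, optimised at B3LYP-D3(BJ)/def2-SVP; the barriers are given in electronic energy, in the gas phase; at 1.0 kcal/mol or less a gap counts as too close to call. The barriers at M06-2X/def2-TZVP are 18.9 kcal/mol for the 1,3-dioxolan-2-yl member and 25.3 kcal/mol for the cyclopropyl member: the 1,3-dioxolan-2-yl member has the lower barrier, by 6.4 kcal/mol. For the 1,3-dioxolan-2-yl member the barrier at ωB97M-V/def2-TZVP is 20.1 kcal/mol, for the cyclopropyl member it is 26.4 kcal/mol; the 1,3-dioxolan-2-yl member's is the lower by 6.3 kcal/mol. Set against M06-2X/def2-TZVP, ωB97M-V/def2-TZVP moves the 1,3-dioxolan-2-yl member's barrier by +1.2 kcal/mol and the cyclopropyl member's by +1.1 kcal/mol; the gap between the two, counted as the cyclopropyl member's barrier less the 1,3-dioxolan-2-yl member's, changes from +6.4 kcal/mol to +6.3 kcal/mol, by 0.1 kcal/mol. For the 251 pairs counted in this class, which 227 reactions make up, a single barrier moves by a median of 1.3 kcal/mol, the gap of a pair by a median of 0.2 kcal/mol, signs left aside; eight of ten gaps stay within 0.3 kcal/mol; among the 123 pairs with a called gap at M06-2X/def2-TZVP the order is the same at ωB97M-V/def2-TZVP for 111, the other way round for none and too close to call for 12; this pair is among those counted. Should a further pair of this class come up, take the gap at M06-2X/def2-TZVP as the estimate of the gap at ωB97M-V/def2-TZVP, usually to within 0.3 kcal/mol; the barriers themselves move at least twice as far: 1.3 kcal/mol in the median against 0.2 kcal/mol; these numbers leave aside how near either level comes to the truth. This pair's gap moves by 0.1 kcal/mol, within the allowance of 0.3 kcal/mol; the pair's order holds: the 1,3-dioxolan-2-yl member has the lower barrier at M06-2X/def2-TZVP and at ωB97M-V/def2-TZVP.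

How often such an estimate holds was counted on some computed cases of the class; for further cases it may hold less often.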